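`C[C:4](=O)[O:2]/[C:7](C)=[CH:6]\[C:8](C)=[N:3]\C(F)(F)F>>C[C:4](=O)[N:3](C(F)(F)F)/[C:8](C)=[CH:6]\[C:7](C)=[O:2]`

`COC/[N:3]=[C:8](C)/[CH:6]=[C:7](/C)[O:2][C:4](C)=O>>COC[N:3](/[C:8](C)=[CH:6]\[C:7](C)=[O:2])[C:4](C)=O`

One class holds both reactions shown: taken from left to right as drawn, either one is a 1,5-shift of an acyl group from oxygen to nitrogen.

The single change between the two structures stands on N3: the trifluoromethyl member carries a trifluoromethyl group on this nitrogen, the methoxymethyl member a methoxymethyl group. On the left-hand side of either reaction, O2 bears the acetyl group through its carbonyl carbon C4 and is singly bonded to C7. C7 is doubly bonded to C6, C6 is singly bonded to C8, and C8 is doubly bonded to N3. On the right-hand side, the acetyl group stands on N3, and O2 is a ketone oxygen on C7. The right-hand side has the new bond N3-C4, and O2-C4 is lost. C7-O2 rises to a double bond, and so does C8-C6. N3-C8 drops to a single bond, and so does C6-C7. On both sides of both reactions the varied group is attached to N3, so it sits on an atom whose bonds change. In the trifluoromethyl member, three fluorine atoms stand on the carbon bonded to N3. In the methoxymethyl member, that carbon is a methylene, and the methoxy oxygen on it stands one atom further off from N3.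

Reactants and products keep their gas-phase structures, and the solvent model is applied to these in a single-point calculation; neither the kind of energy nor the level changes: each number is an electronic reaction energy at B3LYP-D3(BJ)/def2-SVP; both reaction energies are defined alike: the difference between the reactant and the product, each at its lowest located minimum, with the left-hand side subtracted; a difference of 1.0 kcal/mol or less is too close to call; above that, the lower reaction energy is the more negative or less positive one. In the gas phase, -2.8 kcal/mol is computed as the reaction energy of the trifluoromethyl member, -14.1 kcal/mol as that of the methoxymethyl member: the methoxymethyl member is lower in reaction energy by 11.3 kcal/mol. For the reaction energy in a conductor-like polarizable continuum model of acetonitrile the calculation returns -3.4 kcal/mol for the trifluoromethyl member and -16.3 kcal/mol for the methoxymethyl member, so that the methoxymethyl member lies 12.9 kcal/mol lower. On paper, the methoxymethyl member's reaction forwards and the trifluoromethyl member's backwards add up to an exchange, whose energy is the methoxymethyl member's reaction energy less the trifluoromethyl member's. Between the gas phase and the conductor-like model of acetonitrile the shifts in reaction energy are -0.6 kcal/mol for the trifluoromethyl member, -2.2 kcal/mol for the methoxymethyl member; the difference was -11.3 kcal/mol and becomes -12.9 kcal/mol: a change of 1.6 kcal/mol. The count for this class covers 169 pairs built from 148 reactions: the median shift of a reaction energy is 2.0 kcal/mol in size, the median change of a difference 1.1 kcal/mol; eight in ten differences change by 2.2 kcal/mol or less; a lower member can be named in the gas phase in 108 pairs: in the conductor-like model of acetonitrile the same member is lower in 82, the other in 2, and the call is too close in 24; this pair is one of the pairs counted for the class. Given a further pair from this class, carry the difference in the gas phase over unchanged; eight times out of ten the difference in the conductor-like model of acetonitrile lies within 2.2 kcal/mol of that; the ranking is kept in 82 of 108 ranked pairs; a difference changes by 1.1 kcal/mol in the median, a reaction energy on its own shifts by 2.0 kcal/mol: more, though not twice as much; the 2.2 kcal/mol reflects how the differences scatter, not how accurate the continuum model is. For this pair the rule is off by 1.6 kcal/mol, a miss within the 2.2 kcal/mol that covers eight pairs in ten; in the gas phase as in the conductor-like model of acetonitrile, the lower reaction energy belongs to the methoxymethyl member.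

How often such an estimate holds was counted on some computed cases of the class; for further cases it may hold less often.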